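Student: How high is the barrier when these two molecules pass two hydrogens across, and what does the transition state look like?

Tutor: Let me begin with what a forecaster thought on seeing only the structures. The forecaster pictured a double hydrogen transfer through a cyclic arrangement. It reasoned that one hydrogen would travel from carbon to carbon like a hydride while the acidic hydrogen would cross from oxygen to oxygen. The forecaster judged the donor side to be willing, since losing both hydrogens should leave a very stable linear molecule. The forecaster thought the receiving carbonyl would be a reluctant hydride acceptor, because its two hydroxyl groups should stabilise it. The forecaster reasoned that cyclic transfers of this kind to carbonyls would have demanding barriers, and it expected the reluctant acceptor to make this one worse. On the geometry, the forecaster argued that the two oxygens should be alike in basicity at that moment, so the proton should sit near the midpoint between them. It expected the hydride motion to be about midway as well, and the forecaster concluded that the transition state would be central.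

Now the structures themselves. To fix the names, partner A is `O=[CH:7][OH:3]`, which bears O3, H3, C7 and H7, and partner B is `[O:9]=[C:1](O)O`, which bears C1 and O9. As drawn, the whole change is `O=[CH:7][OH:3].O[C:1](O)=[O:9]>>O=[C:7]=[O:3].O[CH:1](O)[OH:9]`. C1-H7 forms and H3-O9 forms. C7-H7 breaks and O3-H3 breaks. The reacting atoms make a ring of six atoms at the transition state.

Take the proton's journey next. It starts on O3, where the optimised structure has O3-H3 at 0.99 Å at the reactant end of the path. At the saddle point the calculation finds O3-H3 at 1.37 Å at the transition state. For that stretched bond, the forecast of 1.18 Å for O3-H3 was 0.19 Å too short. On the other side of the proton the same structure has H3-O9 at 1.08 Å. The forecast of 1.20 Å for H3-O9 was 0.12 Å too long, which counts as a hit. The hydrogen between the carbons is found with C7-H7 at 1.31 Å and C1-H7 at 1.47 Å.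

Lengths are one way of asking how far each bond has come, and bond orders are another. A word on terms: by bond order is meant the Wiberg bond order in the IAO basis, by charge the IAO charge, at B3LYP-D3(BJ)/def2-SVP. For the proton's pair of bonds, O3-H3 stands at 64% of its change in bond order at the transition state, and H3-O9 stands at 64% of its change in bond order. For the pair at the carbons, C7-H7 stands at 42% of its change in bond order, and C1-H7 stands at 41% of its change in bond order. Over the whole set, on average the four forming and breaking bonds stand at 53% of their change in bond order. As to where the saddle point lies, the blind forecast that the transition state would be central holds: the saddle point is central.

That leaves the height you asked about. The convention comes ahead of the number: energies are given in electronic energy at ωB97M-V/def2-TZVP//B3LYP-D3(BJ)/def2-SVP in the gas phase, unless something else is named, and a barrier is counted from the complex of the two partners. The end points of the path are separated by a reaction energy of 2.2 kcal/mol in electronic energy between the minima at the two ends of the path at ωB97M-V/def2-TZVP//B3LYP-D3(BJ)/def2-SVP in the gas phase. The climb comes out as a 51.1 kcal/mol barrier in electronic energy above the complex of the two partners at ωB97M-V/def2-TZVP//B3LYP-D3(BJ)/def2-SVP in the gas phase. Against this number, the blind forecast of 38.0 kcal/mol for the barrier in electronic energy above the complex of the two partners at ωB97M-V/def2-TZVP//B3LYP-D3(BJ)/def2-SVP in the gas phase was 13.1 kcal/mol too low.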